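`[CH:4]#[N+:7][NH-:9].CO/[CH:1]=[CH:2]/[N+](=O)[O-]`

A methoxy group sits on C1 and a nitro group on C2 of the alkene in this scheme: `[CH:4]#[N+:7][NH-:9].CO/[CH:1]=[CH:2]/[N+](=O)[O-]>>CO[C@H:1]1[NH:9][N:7]=[CH:4][C@@H:2]1[N+](=O)[O-]`. As drawn, from left to right, this step is a 1,3-dipolar cycloaddition of a nitrile imine to an alkene.

The left side holds two separate molecules. The alkene is drawn trans, with the methoxy group and the nitro group on opposite sides of the C2-C1 double bond. The nitrile imine is a chain of three atoms, C4, N7 and N9, and it carries nothing but hydrogen: one on carbon C4 and one on nitrogen N9. As drawn, a triple bond joins C4 and N7, N7 has a formal plus charge and N9 a formal minus charge.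

The right side holds one molecule, a five-membered ring with its two nitrogens side by side. Two new bonds close that ring. C4-C2 forms between the end carbon of the nitrile imine and the alkene carbon with the nitro group. N9-C1 forms between the negatively charged nitrogen and the alkene carbon with the methoxy group. No pair of atoms comes apart: C2-C1 drops to a single bond, and C4-N7, drawn triple on the left, is drawn double on the right. The product is drawn with no formal charge on N7 or N9, and with a defined configuration at both C1 and C2.

Geometries, harmonic frequencies and energies are all computed at B3LYP-D3(BJ)/def2-SVP in the gas phase; in this class two molecules become one; the two reaction energies told here are taken between the separate, relaxed molecules of the two sides, as the product side's energy less the reactant side's. In electronic energy the reaction energy is -58.4 kcal/mol, with zero-point energy -53.3 kcal/mol: this step's correction comes to +5.1 kcal/mol. Zero-point energy is what vibrations hold even at absolute zero; where two molecules join, part of their translation and rotation turns into new vibrations, which add to the product side's zero-point energy. For the 22,029 computed steps of whatever class in which two molecules become one, the largest with 28 non-hydrogen atoms, the corrections have their median at +4.5 kcal/mol; +3.4 kcal/mol to +5.6 kcal/mol holds four in five; where no class is known, add 4.5 kcal/mol to the electronic reaction energy and keep a margin of 1.1 kcal/mol. That margin comes from the classes counted, most of them cycloadditions, and holds less often outside them. Counting this class alone, 324 steps give a median correction of +5.7 kcal/mol, four in five between +4.5 kcal/mol and +6.3 kcal/mol; the step told here stands inside that range. The class's rule gives a further step's reaction energy with zero-point energy as its electronic reaction energy plus 5.7 kcal/mol, give or take 1.2 kcal/mol (how far that range reaches from its median); the margins told here describe the correction's spread, not the reaction energy's accuracy. Here the rule by the count of molecules yields -53.9 kcal/mol and the calculation -53.3 kcal/mol: a gap of 0.6 kcal/mol, inside that rule's margin of 1.1 kcal/mol. Worked with the class's median, -58.4 kcal/mol plus 5.7 kcal/mol comes to -52.7 kcal/mol, 0.6 kcal/mol from the computed -53.3 kcal/mol, inside the class's margin of 1.2 kcal/mol; here the two rules come equally near.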